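At the reactant end of the path the molecule is an open-chain vinyldiazo compound, `C=C(C)C(=[N+]=[N-])c1cccc(Cl)c1`, and the step as drawn is `C[C:8](=[CH2:5])[C:3](c1cccc(Cl)c1)=[N+:4]=[N-:9]>>C[C:8]1=[C:3](c2cccc(Cl)c2)[N:4]=[N:9][CH2:5]1`. The step drawn here, read from left to right, is a 1,5-electrocyclisation of a vinyldiazo compound to a 3H-pyrazole. In the open chain C3 carries the meta-chlorophenyl group and a double bond to N4, and N4 is bonded in turn to the terminal N9. C3 is also joined by a single bond to C8, which bears the methyl group and a double bond to the methylene carbon C5. The atoms C5, C8, C3, N4 and N9 thus form a chain whose two ends are C5 and N9. Formal charges stand on N4, positive, and on N9, negative; the product, `C[C:8]1=[C:3](c2cccc(Cl)c2)[N:4]=[N:9][CH2:5]1`, has none. The product holds a five-membered ring. C5-N9 forms and links the two ends of the chain. C8-C3 rises to a double bond, and C5-C8 and C3-N4 each drop to a single bond. N4-N9 is drawn double on both sides of the arrow. N9 has one neighbour, N4, in the open chain and two, N4 and C5, in the product. C5 is a terminal methylene carbon in the open chain and a ring methylene carbon between C8 and N9 in the product. The methyl group stays on C8 and the aryl group on C3.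

The bond orders are of Wiberg's kind, in the IAO basis. The setting, unless another is named: electronic energy, B3LYP-D3(BJ)/def2-SVP, the gas phase, with a barrier measured from the minimum at the reactant end of the path. The bond to watch along the path is C5-N9, between the two ends of the chain. The point at 3% of the stretch of the path in which the bonds change has an electronic energy at B3LYP-D3(BJ)/def2-SVP in the gas phase of 11.7 kcal/mol above the minimum at the reactant end of the path, with 2.63 Å for C5-N9 (bond order 0.10).

How high is the saddle point? The climb comes out as a barrier that comes to 22.6 kcal/mol above the minimum at the reactant end of the path, in electronic energy at B3LYP-D3(BJ)/def2-SVP in the gas phase, and beside it stands a barrier that comes to 23.9 kcal/mol above the minimum at the reactant end of the path, in electronic energy at ωB97M-V/def2-TZVP//B3LYP-D3(BJ)/def2-SVP in the gas phase. Where does the transition state lie? The transition state comes at 43% of the stretch of the path in which the bonds change. How far has the bond change come there? Judged by how far the bond change has come at the transition state, 38% (under 40% early, over 60% late), the transition state is early; the per cent of the stretch says where it lies on the way, which is another measure. Where does C5-N9 reach the midpoint of its change? C5-N9 reaches half of its change at 51% of the stretch of the path in which the bonds change. The path runs in one stage.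

The atoms to look at are again C5 and N9, now on the other side of the saddle point. The point at 95% of the stretch of the path in which the bonds change has an electronic energy at B3LYP-D3(BJ)/def2-SVP in the gas phase of 4.3 kcal/mol below the minimum at the reactant end of the path, with 1.62 Å for C5-N9 (bond order 0.94). At 95% of that stretch the path is not yet at its end: the energy there lies 7.7 kcal/mol above the minimum at the product end of the path. For the whole step the calculation gives a -12.0 kcal/mol reaction energy between the minima at the two ends of the path, in electronic energy at B3LYP-D3(BJ)/def2-SVP in the gas phase.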